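I begin with the alkene, `C1CC[C:5](C2CC2)=[CH:8]C1`. C5 carries the cyclopropyl group and a ring methylene. C8 carries one hydrogen and the other ring methylene. The double bond C5-C8 sits inside a six-membered ring. So the two ends of the double bond differ.

The other partner is `[N-:6]=[N+:9]=[O:1]`. I read a chain of three atoms: N6 at one end, N9 in the middle, O1 at the other end. N9 bears the positive formal charge and N6 the negative one.

Two ends meet two ends, so there are two ways to join them. I write out one of them: `[N-:6]=[N+:9]=[O:1].C1CC[C:5](C2CC2)=[CH:8]C1>>C1CC[C@:5]2(C3CC3)[N:6]=[N:9][O:1][C@@H:8]2C1`. Here O1-C8 and N6-C5 form, and the cyclopropyl-bearing carbon ends up at nitrogen, in `C1CC[C@:5]2(C3CC3)[N:6]=[N:9][O:1][C@@H:8]2C1`. The other way swaps the ends. There O1-C5 and N6-C8 form, and the cyclopropyl-bearing carbon ends up at oxygen, in `C1CC[C@:5]2(C3CC3)[O:1][N:9]=[N:6][C@@H:8]2C1`. Two bonds form on each path. On either path C5-C8 drops to a single bond, and so does O1-N9. At the transition state the reacting atoms form a ring of five atoms, whichever way they join. I name the paths by where the cyclopropyl-bearing carbon lands: at nitrogen or at oxygen.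

What would one expect from the structures alone? The forecaster reasoned that the cyclopropyl group would be a strong donor. It thought that the alkene would give electrons to the empty orbital of the dipole. The forecaster argued that this orbital would sit on the nitrogen end, and that oxygen would be the poorer acceptor. N6 should then bond to C8, and O1 should close onto C5. C5 should carry the incipient positive charge, and the cyclopropyl ring should stabilize it. On the rival path the charge would sit on C8, with no stabilizing substituent there. The forecaster expected that the path with the cyclopropyl-bearing carbon at oxygen would have the lower barrier. It expected a clear margin between the two barriers.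

Now the energies. Unless something else is named, an energy here is an electronic energy at ωB97M-V/def2-TZVP on geometries from B3LYP-D3(BJ)/def2-SVP in the gas phase and a barrier is counted from the separated molecules. The blind forecast that the cyclopropyl-bearing carbon at oxygen path would have the lower barrier holds: the barrier in electronic energy above the separated molecules at ωB97M-V/def2-TZVP//B3LYP-D3(BJ)/def2-SVP in the gas phase on the cyclopropyl-bearing carbon at nitrogen path, 29.8 kcal/mol, is higher than that on the cyclopropyl-bearing carbon at oxygen path, 28.4 kcal/mol. Next, the size of the gap. The blind forecast of 4.0 kcal/mol for the gap by which the cyclopropyl-bearing carbon at oxygen path would lie below the other, both barriers taken in electronic energy above the separated molecules at ωB97M-V/def2-TZVP//B3LYP-D3(BJ)/def2-SVP in the gas phase, came out 2.6 kcal/mol too large.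

I go into each transition state now, and I need a ruler for bond change. By bond order is meant the Wiberg bond order in the IAO basis, at B3LYP-D3(BJ)/def2-SVP.

I take the path with the cyclopropyl-bearing carbon at nitrogen. Here the calculation has lengths of 2.09 Å for O1-C8 and 2.01 Å for N6-C5 at the transition state of the cyclopropyl-bearing carbon at nitrogen path. How far have the two forming bonds come? On average the two forming bonds stand at 41% of their change in bond order. The same structure has a synchronicity of 0.89 at the transition state of the cyclopropyl-bearing carbon at nitrogen path.

I turn to the path with the cyclopropyl-bearing carbon at oxygen. Its optimised structure has lengths of 2.14 Å for O1-C5 and 2.00 Å for N6-C8 at the transition state of the cyclopropyl-bearing carbon at oxygen path. I ask the same question again. On average the two forming bonds stand at 40% of their change in bond order. This structure has a synchronicity of 0.81 at the transition state of the cyclopropyl-bearing carbon at oxygen path. Now I compare its two forming bonds. At the transition state of the cyclopropyl-bearing carbon at oxygen path, N6-C8 is further along than O1-C5.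

I can commit to the verdict now. The cyclopropyl-bearing carbon at oxygen path is favoured over the cyclopropyl-bearing carbon at nitrogen path, of the paths computed. In numbers, the barrier in electronic energy above the separated molecules at ωB97M-V/def2-TZVP//B3LYP-D3(BJ)/def2-SVP in the gas phase of the cyclopropyl-bearing carbon at oxygen path lies 1.4 kcal/mol below that of the cyclopropyl-bearing carbon at nitrogen path.

Where do the two transition states differ? I start with progress. The mean share of their change in bond order that the two forming bonds have made at the transition state of the cyclopropyl-bearing carbon at nitrogen path, 41%, and that at the transition state of the cyclopropyl-bearing carbon at oxygen path, 40%, are about the same. Then the balance between the forming bonds. The synchronicity at the transition state of the cyclopropyl-bearing carbon at nitrogen path, 0.89, is larger than that at the transition state of the cyclopropyl-bearing carbon at oxygen path, 0.81. As for the position along each path, the transition state is central in both paths.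

I move on to the two products. The reaction energy in electronic energy between the separate, relaxed molecules of the two sides at ωB97M-V/def2-TZVP//B3LYP-D3(BJ)/def2-SVP in the gas phase on the cyclopropyl-bearing carbon at nitrogen path, -13.5 kcal/mol, and that on the cyclopropyl-bearing carbon at oxygen path, -14.1 kcal/mol, are about the same.

One more pair of barriers remains. The barrier in electronic energy above the separated molecules at B3LYP-D3(BJ)/def2-SVP in the gas phase on the cyclopropyl-bearing carbon at nitrogen path, 24.3 kcal/mol, is higher than that on the cyclopropyl-bearing carbon at oxygen path, 22.8 kcal/mol.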